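The forecaster had the structures, the bonds that change, the level and the medium before it, and no number of the calculation. The reaction as drawn is `CCC[C:3]#[N+:7][S-:5].CCOC(=O)[C:9]#[CH:2]>>CCC[c:3]1[n:7][s:5][cH:2][c:9]1C(=O)OCC`. As drawn, from left to right, this step is a 1,3-dipolar cycloaddition of a nitrile sulfide to an alkyne. Partner A is `CCC[C:3]#[N+:7][S-:5]`, which bears C3, S5 and N7, and partner B is `[CH:2]#[C:9]C(=O)OCC`, which bears C2 and C9. Partner A has a propyl group on C3, a formal positive charge on N7 and a formal negative charge on S5. Partner B has a hydrogen on C2 and an ester group on C9. C3-N7 and C9-C2 are both drawn as triple bonds. The product as drawn contains a five-membered ring. In that ring C3 is joined to N7 and C9, S5 is joined to N7 and C2, and the new bonds are C3-C9 and S5-C2.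

The forecaster reasoned that the ester group on C9 would polarise the alkyne and make C2 the more electrophilic end. It reasoned that S5 should be the softer, more nucleophilic end of the dipole and should reach toward C2. The forecaster concluded that the sulfur end should lead the charge transfer. The forecaster assumed that a sulfur-carbon single bond would be intrinsically much longer than a carbon-carbon one. The two contact lengths at the transition state were expected to lie close, with S5-C2 the slightly shorter of the pair. The forecaster judged partner A a reactive dipole. It reasoned that partner B should narrow the frontier gap, and it inferred a figure for the barrier from these two points. The forecaster concluded that both forming bonds would still be long, so the transition state should lie early on the path.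

The calculation takes up these questions in turn, beginning with the shape of the route from the partners to the ring. The path has a single stage, and its saddle point has a single imaginary frequency of 334i cm-1. The optimised structure there contains C3-C9 at 2.40 Å at the transition state. The forecast of 2.40 Å for C3-C9 was exactly right, which counts as a hit. The contact to sulfur comes out as S5-C2 at 2.58 Å. The forecast of 2.35 Å for S5-C2 was 0.23 Å too short. The two new bonds then settle at C3-C9 at 1.45 Å at the product end of the path and S5-C2 at 1.71 Å. In the motion across the saddle point, the two contacts share the stretching unequally: of the stretching of the two forming bonds in the imaginary mode, C3-C9 makes up 70%.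

How far have the bonds come at the saddle point? Bond orders are Wiberg bond orders in the IAO basis and charges are IAO charges, at B3LYP-D3(BJ)/def2-SVP. The forming contacts carry C3-C9 with a bond order of 0.18 at the transition state and S5-C2 with a bond order of 0.30. The other two changing bonds stand at C3-N7 with a bond order of 2.26 and C9-C2 with a bond order of 2.55. Counted as progress, C3-C9 has made 15% of its change in bond order, and S5-C2 has made 23% of its change in bond order. On average the two forming bonds stand at 19% of their change in bond order. The same structure has a synchronicity of 0.81 at the transition state. The blind forecast that the transition state would be early holds: this is an early transition state.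

Charge also moves between the molecules on the way up. Partner A has given up 0.16 e of charge at the transition state, and partner B has taken up 0.16 e of charge at the transition state.

Turning to the energy of the step, energies are given in electronic energy at B3LYP-D3(BJ)/def2-TZVP//B3LYP-D3(BJ)/def2-SVP in the gas phase, unless something else is named, and a barrier is counted from the complex of the two partners. Reaching the saddle point, partner A requires 11.4 kcal/mol of electronic energy to distort partner A into its transition-state shape at B3LYP-D3(BJ)/def2-SVP in the gas phase. Partner B requires 7.4 kcal/mol of electronic energy to distort partner B into its transition-state shape at B3LYP-D3(BJ)/def2-SVP in the gas phase. Against these stands an electronic interaction energy of -17.9 kcal/mol between the two distorted partners at the transition state at B3LYP-D3(BJ)/def2-SVP in the gas phase. Between the ends of the path the calculation places a reaction energy of -74.0 kcal/mol in electronic energy between the minima at the two ends of the path at B3LYP-D3(BJ)/def2-TZVP//B3LYP-D3(BJ)/def2-SVP in the gas phase. For the climb itself, the last question, several methods were applied to the same structures. In the calculation, on the geometries optimised at B3LYP-D3(BJ)/def2-SVP, the saddle point's and those of the minima on both sides, the barrier in electronic energy above the complex of the two partners in the gas phase comes to 12.6 kcal/mol at B3LYP-D3(BJ)/def2-SVP, 15.0 kcal/mol at M06-2X/def2-TZVP, 11.3 kcal/mol at PBE0-D3(BJ)/def2-SVP, 15.6 kcal/mol at ωB97X-D/def2-SVP and 12.2 kcal/mol at B3LYP-D3(BJ)/def2-TZVP. The blind forecast of 14.0 kcal/mol for the barrier in electronic energy above the complex of the two partners at B3LYP-D3(BJ)/def2-TZVP//B3LYP-D3(BJ)/def2-SVP in the gas phase was 1.8 kcal/mol too high, which counts as a hit. On the same geometries the more reliable ωB97M-V/def2-TZVP gives this step a reaction energy of -82.3 kcal/mol.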